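What does a migrating ethyl carbon have to work with? The forecaster asked that first on seeing `C[CH2:2][C:3](=[O:1])/[C:4](O)=[CH:5]/N` set beside `C[CH2:2][C@H:5](N)[C:4](O)=[C:3]=[O:1]`. Read off the drawings, the step is quickly told. C2-C3 breaks and C2-C5 forms. C4-C3 rises to a double bond and C4-C5 drops to a single bond. The bonds to hydrogen are the same in both drawings, and the hydroxyl group on C4 and the amino group on C5 stay where they are.

The forecaster reasoned that a saturated alkyl carbon could offer only one sigma orbital to both partners. It reasoned that such a carbon could neither invert nor rehybridise cheaply, so that no easy route in a single act should exist. The migrating carbon was expected to hover roughly midway between its old partner and its new one, with both partial bonds expected to be long and weak. The forecaster thought that the amino lone pair feeds into the carbonyl group of the starting molecule through the double bond. It reasoned that this delocalisation would be lost on the way, and that the hydroxyl group would give the cumulated product little in return. The forecaster concluded that the product should lie above the reactant, and that the barrier should lie above that difference again. On the geometry, the forecaster argued that the two partial bonds should be alike in length, with the forming bond expected to be the slightly longer one. It reasoned that the cost of the reaction would push the saddle toward the product, while the bridged arrangement was expected to keep it close to symmetric. The forecaster judged the transition state to be central.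

What has to be known before any of this can be weighed? The geometry of the saddle point comes first in the asking. Four of the five labelled atoms form a ring there, namely C2, C3, C4 and C5, and O1 stands outside it. Where does C2 sit with respect to its new partner? The optimised structure has a C2-C5 distance of 2.24 Å at the transition state, to be set beside a C2-C5 distance of 1.54 Å at the product end of the path. On this distance, the blind forecast of 2.28 Å for C2-C5 at the transition state was 0.04 Å too long, which counts as a hit. And the bond that is given up? It starts from a C2-C3 distance of 1.52 Å at the reactant end of the path, and the saddle point shows a C2-C3 distance of 2.09 Å at the transition state. The forecast of 2.20 Å for C2-C3 was 0.11 Å too long, which counts as a hit.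

Lengths say where the atoms are; how much bonding is left in them is a separate question, and it needs a definition. For that purpose, the charges are IAO charges and the bond orders are of Wiberg's kind, in the IAO basis, at B3LYP-D3(BJ)/def2-SVP. By this count the saddle point has C2-C5 with a bond order of 0.34 at the transition state and C2-C3 with a bond order of 0.40. What of the three-carbon frame across which C2 travels? There the calculation finds C4-C3 with a bond order of 1.47 and C4-C5 with a bond order of 1.09. Does charge collect on the travelling carbon? The reactant has C2 with a charge of -0.27 e at the reactant end of the path, and the saddle point has C2 with a charge of -0.37 e at the transition state. How far along is the whole exchange? The two forming and breaking bonds have made 47% of their change in bond order on average. Regarding the place of the saddle point on the path, the blind forecast that the transition state would be central holds: the transition state is central.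

That leaves the question of height, and a height means nothing until its convention is fixed. Here, what follows is electronic energy at ωB97M-V/def2-TZVP on geometries from B3LYP-D3(BJ)/def2-SVP in the gas phase wherever nothing else is named, with each barrier counted from the minimum at the reactant end of the path. How much does the answer depend on the functional? With the saddle point and the minima on both sides kept as optimised at B3LYP-D3(BJ)/def2-SVP, the barrier in electronic energy above the minimum at the reactant end of the path in the gas phase comes to 83.6 kcal/mol at B3LYP-D3(BJ)/def2-SVP, 86.8 kcal/mol at M06-2X/def2-TZVP and 86.0 kcal/mol at ωB97M-V/def2-TZVP. As for the height itself, the blind forecast of 62.0 kcal/mol for the barrier in electronic energy above the minimum at the reactant end of the path at ωB97M-V/def2-TZVP//B3LYP-D3(BJ)/def2-SVP in the gas phase was 24.0 kcal/mol too low.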